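The question: in `C[c:2]1[n:9][n:8][n:6](-c2ccccc2[N+](=O)[O-])[n:4]1>>C[C:2]#[N+:4][N-:6]c1ccccc1[N+](=O)[O-].[N:9]#[N:8]`, which bonds are made and broken, between which labelled atoms, and what margin does a further step of this class call for?

C2-N9 and N6-N8 are the two bonds that break. As drawn, from left to right, this step is a loss of dinitrogen from a 2-substituted tetrazole to a nitrile imine.

The reactant, `C[c:2]1[n:9][n:8][n:6](-c2ccccc2[N+](=O)[O-])[n:4]1`, is a five-membered ring of one carbon and four nitrogens, running C2, N9, N8, N6, N4 and back to C2. C2, the lone ring carbon, carries a methyl group. N6 carries a benzene ring, and that benzene ring has a nitro group on the carbon next to the one bonded to N6. N4, N8 and N9 carry no substituent.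

Two products stand on the right of the arrow. One is `[N:9]#[N:8]`, dinitrogen, made of N8 and N9 alone, with a triple bond between these two atoms. The other, `C[C:2]#[N+:4][N-:6]c1ccccc1[N+](=O)[O-]`, is an open chain that runs from the methyl carbon through C2 and N4 to N6 and on to the benzene ring. No pair of atoms that was unbonded in the reactant is bonded in either product. In the chain, C2-N4 is drawn as a triple bond, and C2 has N4 as its one nitrogen partner. Apart from the charges of the nitro group, N4 bears a formal positive charge and N6 a formal negative charge. N6 is bonded to N4 and to a carbon of the benzene ring.

Electronic energies in the gas phase are used throughout; both levels are run on one set of geometries, from B3LYP-D3(BJ)/def2-SVP; reaction energies are differences between the separate, relaxed molecules of the two sides. This step's reaction energy reads 13.7 kcal/mol at B3LYP-D3(BJ)/def2-SVP and 8.3 kcal/mol at B3LYP-D3(BJ)/def2-TZVP; the shift is -5.4 kcal/mol. Within the class, over 274 counted steps, the shift has a median of -7.1 kcal/mol, eight of ten from -7.6 kcal/mol to -6.4 kcal/mol; among those counted, this step lies over that span. For a further step in this class, the estimate of the reaction energy at B3LYP-D3(BJ)/def2-TZVP is the value at B3LYP-D3(BJ)/def2-SVP less 7.1 kcal/mol, give or take 0.7 kcal/mol (how far the span above reaches from its median); what the margin covers is the shift's spread among the counted steps, not the error of either level. Worked on this step, 13.7 kcal/mol less 7.1 kcal/mol makes 6.6 kcal/mol, against 8.3 kcal/mol at B3LYP-D3(BJ)/def2-TZVP; the difference, 1.7 kcal/mol, is outside the margin.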